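In `[H]/N=[C:1](\N)[O:4]N` the carbon C1 carries two nitrogens and the oxygen O4, and O4 in turn carries an amino group. In `CC[CH3:8]` the carbon C8 is a methyl end of propane, and it bears H8. The reaction as drawn is `[H]/N=[C:1](\N)[O:4]N.CC[CH3:8]>>[H]/N=[C:1](\N)[CH2:8]CC.N[OH:4]`. Two bonds form, C8-C1 and H8-O4, and two break, C8-H8 and C1-O4, while the reacting atoms form a ring of four atoms at the transition state.

The forecaster reasoned that nothing in this step would be activated. The forecaster judged C8-H8 to be among the strongest bonds a molecule can offer. The forecaster thought the two nitrogens would make C1 reluctant to accept a new bond. The only help should come from the leaving group at C1. Four bonds would have to reorganize with no polar driving force in the hydrocarbon partner, and the forecaster inferred its barrier from that. The forecaster expected that C1-O4 would loosen and that C8 would be drawn toward C1 before H8 moved across, so that the path would run in two stages. Within the hydrogen transfer, O4 should reach toward H8 while C8-H8 was still intact, and the forecaster expected H8-O4 to change before C8-H8. The transition state was expected to be late, since the forecaster reasoned that C1-O4 would be largely gone and C8-C1 largely made before the hydrogen shift completed.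

Barriers are counted from the complex of the two partners; unless something else is named they are given in electronic energy, in the gas phase, at B3LYP-D3(BJ)/def2-SVP. The bond orders are of Wiberg's kind, in the IAO basis. The distances to read are those among C8, C1, H8 and O4. At 1% of the stretch of the path in which the bonds change the electronic energy at B3LYP-D3(BJ)/def2-SVP in the gas phase is 23.7 kcal/mol above the complex of the two partners, with C8-C1 at 2.57 Å (bond order 0.01), H8-O4 at 1.80 Å (0.03), C8-H8 at 1.07 Å (0.91), C1-O4 at 1.49 Å (0.91).

Where does the transition state lie? The transition state comes at 58% of the stretch of the path in which the bonds change. The same four atoms stand there as follows: at 58% of the stretch of the path in which the bonds change the electronic energy at B3LYP-D3(BJ)/def2-SVP in the gas phase is 90.5 kcal/mol above the complex of the two partners, with C8-C1 at 2.04 Å (bond order 0.37), H8-O4 at 1.32 Å (0.30), C8-H8 at 1.32 Å (0.40), C1-O4 at 1.90 Å (0.38). On the position of this saddle point, the blind forecast that the transition state would be late does not hold: the four forming and breaking bonds have made 48% of their change in bond order at the transition state, on average: by that measure (under 40% early, over 60% late) it is central; where it lies on the way, in per cent of the stretch, is another measure. Among the bonds at C1 and O4, at the transition state, C1-O4 is further along than C8-C1, and C8-C1 and H8-O4 are about equally far along at the transition state.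

How high is the climb? The calculation gives a barrier of 95.1 kcal/mol in electronic energy above the complex of the two partners at ωB97M-V/def2-TZVP//B3LYP-D3(BJ)/def2-SVP in the gas phase. Along the path itself the climb comes to a barrier of 90.5 kcal/mol in electronic energy above the complex of the two partners at B3LYP-D3(BJ)/def2-SVP in the gas phase. The blind forecast of 70.0 kcal/mol for the barrier in electronic energy above the complex of the two partners at B3LYP-D3(BJ)/def2-SVP in the gas phase was 20.5 kcal/mol too low.

Do the four bonds change together or one after the other? The blind forecast that the path would run in two stages does not hold: along the path the bonds change in one stage. At H8, C8-H8 reaches half of its change at 56% of the stretch of the path in which the bonds change, and H8-O4 reaches half of its change at 61% of that stretch. The blind forecast that H8-O4 would change before C8-H8 along the path has the numbers leaning against it: they put C8-H8 ahead, though not by enough on every measure for a firm call.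

The point at 58% of the stretch of the path in which the bonds change is not the path's end: its energy stands 86.2 kcal/mol above the minimum at the product end of the path. The step has a reaction energy of 4.3 kcal/mol in electronic energy between the minima at the two ends of the path at B3LYP-D3(BJ)/def2-SVP in the gas phase.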